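Look at the reaction `CC[C:2]1=[CH:4][CH2:6]N(C(C)=O)[CH2:1]1>>CC[c:2]1[cH:4][cH:6]n(C(C)=O)[cH:1]1.[H][H]` and start with what sits around the reacting atoms. Count the ring and you get five atoms. The two carbons that lose a hydrogen, C1 and C6, are both bonded to the ring nitrogen, and that nitrogen carries an acetyl group. Beside C1 stands C2, which bears the ethyl group. Beside C6 stands C4, and C4 and C2 share the one double bond drawn in the ring.

The step drawn here, read from left to right, is a loss of dihydrogen from a five-membered ring (a 1,4-elimination across the ring).

Which bonds must change? H6-C6 breaks, C1-H1 breaks, and the new bond H6-H1 forms. Within the ring, C4-C2 drops to a single bond, while C6-C4 and C2-C1 each gain double-bond character.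

So what should this step cost, judged from the structures alone? The forecaster pictured the two hydrogens leaving in one cyclic motion. It reasoned that both carbon-hydrogen bonds would have to stretch substantially before the new bond between the hydrogens took shape. It thought the acetyl group on nitrogen would do little to ease that. The forecaster reasoned that two broken carbon-hydrogen bonds would be repaid only in part by one new bond. It expected the new ring to bring a limited gain, since the acetyl group would pull the nitrogen lone pair into the amide. The forecaster concluded that the step would end uphill.

Now turn to the calculation. What follows is electronic energy at ωB97M-V/def2-TZVP on geometries from B3LYP-D3(BJ)/def2-SVP in the gas phase, with each barrier counted from the reactant at its lowest located minimum, wherever nothing else is named. The climb to the saddle point comes out as a barrier of 61.5 kcal/mol in electronic energy above the reactant at its lowest located minimum at ωB97M-V/def2-TZVP//B3LYP-D3(BJ)/def2-SVP in the gas phase. The blind forecast of 52.0 kcal/mol for the barrier in electronic energy above the reactant at its lowest located minimum at ωB97M-V/def2-TZVP//B3LYP-D3(BJ)/def2-SVP in the gas phase was 9.5 kcal/mol too low.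

From where do you count? The minimum at the reactant end of the path is a starting point of its own, and the calculation gives a barrier of 61.0 kcal/mol in electronic energy above the minimum at the reactant end of the path at ωB97M-V/def2-TZVP//B3LYP-D3(BJ)/def2-SVP in the gas phase.

What happens if you keep the geometries and change the method? With the saddle point and the minima on both sides kept as optimised at B3LYP-D3(BJ)/def2-SVP, the barrier in electronic energy above the reactant at its lowest located minimum in the gas phase comes to 58.7 kcal/mol at B3LYP-D3(BJ)/def2-SVP, 59.5 kcal/mol at B3LYP-D3(BJ)/def2-TZVP, 58.5 kcal/mol at PBE0-D3(BJ)/def2-SVP, 63.5 kcal/mol at ωB97X-D/6-311+G(d,p) and 61.5 kcal/mol at ωB97M-V/def2-TZVP. Now compare each with the method that produced the geometries. First, with B3LYP-D3(BJ)/def2-SVP as the reference, B3LYP-D3(BJ)/def2-TZVP//B3LYP-D3(BJ)/def2-SVP moves the barrier, counted from the reactant at its lowest located minimum, by no more than 0.8 kcal/mol, in electronic energy in the gas phase: the two values count as about the same. Next, with B3LYP-D3(BJ)/def2-SVP as the reference, PBE0-D3(BJ)/def2-SVP//B3LYP-D3(BJ)/def2-SVP moves the barrier, counted from the reactant at its lowest located minimum, by no more than 0.2 kcal/mol, in electronic energy in the gas phase: the two values count as about the same. Finally, with B3LYP-D3(BJ)/def2-SVP as the reference, ωB97X-D/6-311+G(d,p)//B3LYP-D3(BJ)/def2-SVP gives a barrier, counted from the reactant at its lowest located minimum, that is 4.8 kcal/mol higher, in electronic energy in the gas phase.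

And what does a surrounding continuum do? Take the first solvent. Going from the gas phase to a conductor-like polarizable continuum model of acetonitrile at B3LYP-D3(BJ)/def2-SVP, in electronic energy, moves the barrier, counted from the reactant at its lowest located minimum, by 0.9 kcal/mol: the two values count as about the same. Then, going from the gas phase to the SMD (solvation model based on density) continuum model of acetonitrile at B3LYP-D3(BJ)/def2-SVP, in electronic energy, moves the barrier, counted from the reactant at its lowest located minimum, by 0.6 kcal/mol: the two values count as about the same. Take the second solvent. Going from the gas phase to a conductor-like polarizable continuum model of toluene at B3LYP-D3(BJ)/def2-SVP, in electronic energy, moves the barrier, counted from the reactant at its lowest located minimum, by 0.5 kcal/mol: the two values count as about the same. Then, going from the gas phase to the SMD (solvation model based on density) continuum model of toluene at B3LYP-D3(BJ)/def2-SVP, in electronic energy, moves the barrier, counted from the reactant at its lowest located minimum, by 0.5 kcal/mol: the two values count as about the same.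

Where does the step lead? The step has a 16.5 kcal/mol reaction energy in electronic energy between the minima at the two ends of the path at ωB97M-V/def2-TZVP//B3LYP-D3(BJ)/def2-SVP in the gas phase. The calculation adds a 15.3 kcal/mol reaction energy in electronic energy between the minima at the two ends of the path at B3LYP-D3(BJ)/def2-SVP in the gas phase. It also finds an 18.5 kcal/mol reaction energy in electronic energy between the separate, relaxed molecules of the two sides at ωB97M-V/def2-TZVP//B3LYP-D3(BJ)/def2-SVP in the gas phase. As for the balance of the step, the blind forecast of 12.0 kcal/mol for the reaction energy in electronic energy between the separate, relaxed molecules of the two sides at ωB97M-V/def2-TZVP//B3LYP-D3(BJ)/def2-SVP in the gas phase was 6.5 kcal/mol too low.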